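Two alkynes meet the same ring here, and the drawn structures already say where they differ. The ring is `C[c:5]1[n:8][n:4][cH:10][n:3][n:9]1`, six atoms of which four are nitrogens and two are carbons. C5 carries a methyl group and C10 carries a hydrogen. The alkyne of one member is `COB(OC)[C:7]#[CH:2]`, with a dimethoxyboryl group on C7 and a hydrogen on C2. The alkyne of the other member is `[CH:7]#[CH:2]`, with a hydrogen on C7 in that place. That one group is the whole change.

The dimethoxyboryl member runs as `C[c:5]1[n:8][n:4][cH:10][n:3][n:9]1.COB(OC)[C:7]#[CH:2]>>COB(OC)[C:7]1=[CH:2][C@@H:10]2[N:4]=[N:8][C@@:5]1(C)[N:9]=[N:3]2`. C5-C7 forms at the ring carbon with the methyl group, and C10-C2 forms at the other ring carbon. C7 is an atom that takes on a new bond, and the group sits directly on it.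

What should such a group do? The forecaster pictured the ring as the partner that would accept electrons from the alkyne. It reasoned that the barrier would depend mainly on the pairing of the occupied pi orbital of the alkyne with the empty orbital of the ring. The forecaster reasoned that boron would push electron density toward C7 and would raise those occupied orbitals. It thought that the two methoxy groups would feed lone-pair density into boron and largely quench its empty p orbital. The forecaster expected the group to polarize the alkyne, and it reasoned that this would open a lower-energy transition state closed to the hydrogen member. The forecaster expected the dimethoxyboryl member to have the lower barrier, and it guessed a size for the gap.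

Unless something else is named, an energy here is an electronic energy at ωB97M-V/def2-TZVP on geometries from B3LYP-D3(BJ)/def2-SVP in the gas phase and a barrier is counted from the separated molecules. On the direction of the effect, the blind forecast that the dimethoxyboryl member would have the lower barrier holds: the barrier in electronic energy above the separated molecules at ωB97M-V/def2-TZVP//B3LYP-D3(BJ)/def2-SVP in the gas phase for the dimethoxyboryl member, 15.4 kcal/mol, is lower than that for the hydrogen member, 17.9 kcal/mol. The blind forecast of 2.0 kcal/mol for the gap by which the dimethoxyboryl member would lie below the other, both barriers taken in electronic energy above the separated molecules at ωB97M-V/def2-TZVP//B3LYP-D3(BJ)/def2-SVP in the gas phase, came out 0.5 kcal/mol too small, which counts as a hit. In the calculation, the barrier in electronic energy above the separated molecules at ωB97M-V/def2-TZVP//B3LYP-D3(BJ)/def2-SVP in the gas phase of the dimethoxyboryl member lies 2.5 kcal/mol below that of the hydrogen member. The calculation also carries a second pair of barriers, where the barrier in electronic energy above the separated molecules at B3LYP-D3(BJ)/def2-SVP in the gas phase for the dimethoxyboryl member, 10.2 kcal/mol, is lower than that for the hydrogen member, 14.2 kcal/mol.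

What do the two transition states look like at the new bonds? The group stands on C7. The bond to ask about next is C5-C7. C5-C7 at the transition state of the dimethoxyboryl member, 2.34 Å, is longer than that bond at the transition state of the hydrogen member, 2.20 Å. The other alkyne carbon, C2, carries a hydrogen in both members, and its new bond runs to C10. C10-C2 at the transition state of the hydrogen member, 2.16 Å, is longer than that bond at the transition state of the dimethoxyboryl member, 2.02 Å.

How do the two distances stand within each member? C10-C2 at the transition state of the dimethoxyboryl member, 2.02 Å, is shorter than C5-C7, 2.34 Å. C5-C7 at the transition state of the hydrogen member, 2.20 Å, is longer than C10-C2, 2.16 Å.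

How far have the bonds come? For this question, by bond order is meant the Wiberg bond order in the IAO basis, at B3LYP-D3(BJ)/def2-SVP. The mean share of their change in bond order that the two forming bonds have made at the transition state of the hydrogen member, 31%, and that at the transition state of the dimethoxyboryl member, 32%, are about the same. At the transition state of the hydrogen member, C10-C2 and C5-C7 are about equally far along. The transition state is early in both members.

How evenly do the two bonds change across the pair? The synchronicity at the transition state of the dimethoxyboryl member, 0.80, is smaller than that at the transition state of the hydrogen member, 0.97.

Where does the step end? The product of the dimethoxyboryl member is `COB(OC)[C:7]1=[CH:2][C@H:10]2[N:3]=[N:9][C@:5]1(C)[N:8]=[N:4]2`, and that of the hydrogen member is `C[C@:5]12[CH:7]=[CH:2][C@H:10]([N:3]=[N:9]1)[N:4]=[N:8]2`. In each, C7 and C2 stay joined by a double bond, and two nitrogen-nitrogen double bonds bridge C5 and C10. Computed end to end, the reaction energy in electronic energy between the separate, relaxed molecules of the two sides at ωB97M-V/def2-TZVP//B3LYP-D3(BJ)/def2-SVP in the gas phase for the hydrogen member, -40.6 kcal/mol, is lower than that for the dimethoxyboryl member, -34.6 kcal/mol.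

And the C5-C7 distance at the transition state, how does it go with the barrier?

In this pair the lower barrier in electronic energy above the separated molecules at ωB97M-V/def2-TZVP//B3LYP-D3(BJ)/def2-SVP in the gas phase goes with the longer C5-C7 distance at the transition state.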